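At the reactant end of the path, before any bond has started to change, there are two separate molecules, and the step as drawn joins them into one: `[CH:6]#[N+:1][CH2-:2].N#Cc1cccc([C:4]#[CH:8])c1>>N#Cc1cccc([C:4]2=[CH:8][CH:6]=[N:1][CH2:2]2)c1`. The step drawn here, read from left to right, is a 1,3-dipolar cycloaddition of a nitrile ylide to an alkyne.

What is the ylide, atom by atom? It is a chain of three heavy atoms: C6, N1 and C2. C6 carries one hydrogen and is joined to N1 by a triple bond. N1 bears the formal positive charge and is joined to C2 by a single bond. C2 is a methylene end with two hydrogens, and it bears the formal negative charge. The ylide has no substituent beyond these three hydrogens.

What does the alkyne bring to the step? Its triple bond is C8-C4. C8 is the terminal carbon and carries one hydrogen. C4 has no hydrogen and is attached to a benzene ring. That ring also carries a cyano group, meta to the alkyne.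

Which bonds form, and between which ends? Two bonds form. C6-C8 joins the hydrogen-bearing end of the ylide to the terminal carbon of the alkyne. C2-C4 joins the methylene end of the ylide to the alkyne carbon that bears the benzene ring.

Does any bond break as drawn? None does; the other changes are changes of bond type. C8-C4 is drawn as a triple bond on the left and as a double bond on the right. The carbon-nitrogen triple bond of the ylide is drawn as a double bond in the product. N1-C2 is drawn as a single bond on both sides.

What stands at the product end? The product has one new five-membered ring, made of four carbons and one nitrogen. Going round it, C4 is double-bonded to C8, C8 is single-bonded to C6, C6 is double-bonded to N1, N1 is single-bonded to C2, and C2 is single-bonded to C4. The product is drawn with no formal charges. C2 keeps its two hydrogens, and C6 and C8 keep one each. C4 now has C2 and C8 as its ring neighbours and still bears the benzene ring, whose cyano group is drawn unchanged.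

How far a bond has come means the share that it has made of its change in Wiberg bond order between the path's two ends; energies are electronic, at B3LYP-D3(BJ)/def2-SVP, in the gas phase, counted from the complex of the two partners. This step's barrier is 9.5 kcal/mol and its reaction energy -88.8 kcal/mol. At the saddle point C6-C8 measures 2.31 Å (bond order 0.26) and C2-C4 measures 2.61 Å (bond order 0.16).

19%: so far, on the mean, the two forming bonds have come at the saddle point; over 207 steps of the class, computed alike, the median is 19%, and the middle eight tenths run from 16% to 20%: this step lies at that median. Of these steps the half with a reaction energy of -86.8 kcal/mol or under has its saddle points at a median of 18%, the other half at 19%: within a point of each other: in this class the two halves do not part; this step is of the more downhill half. Three classes computed alike, in the order of their median reaction energies, each with that median and with the median of how far the bonds have come at its saddle points: this step's own class, 207 steps: -86.8 kcal/mol, 19%; 48 steps of the kind an uncatalysed four-centre hydrosilylation of an imine: -28.6 kcal/mol, 46%; 35 steps of the kind a 1,3-dipolar cycloaddition of a nitrone to a carbonyl group: -6.6 kcal/mol, 47%. Within 3 points of the median of this step's class: there lie eight of ten or more of its steps, and so much a next step of the class has to allow for.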